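Look at the drawings before anything else, and tell me what you see. Here is the 4-methoxyphenyl member: `COc1ccc([C:9]#[N+:5][CH2-:6])cc1.c1coc([C:1]#[CH:4])n1>>COc1ccc([C:9]2=[N:5][CH2:6][CH:4]=[C:1]2c2ncco2)cc1`. And here is the tert-butyl member: `CC(C)(C)[C:9]#[N+:5][CH2-:6].c1coc([C:1]#[CH:4])n1>>CC(C)(C)[C:9]1=[N:5][CH2:6][CH:4]=[C:1]1c1ncco1`. What sits on the reacting atoms? C9 carries the group that varies, C1 carries the oxazole ring, C4 carries a hydrogen, and C6 is a methylene end joined to N5. C9-C1 forms and C6-C4 forms. The product holds a five-membered ring. You can see that the change sits directly on an atom that gains a bond, and nothing else differs between the two reactions.

What would you expect with only these drawings in hand? The forecaster reasoned that the 4-methoxyphenyl ring on C9 would spread the charge of the reactant over the ring, and that this would temper its reactivity. The forecaster thought that the tert-butyl group would offer no such spreading and would leave the reactant localized and energetic. The forecaster judged that this difference would matter more than the cost of bringing the tert-butyl group up to the oxazole-bearing carbon. The forecaster expected the tert-butyl member to have the lower barrier, and it guessed a definite size for the gap.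

The level here is ωB97M-V/def2-TZVP//B3LYP-D3(BJ)/def2-SVP in the gas phase and the kind of energy electronic energy, save where another is named; a barrier is measured from the separated molecules. The blind forecast that the tert-butyl member would have the lower barrier holds: the barrier in electronic energy above the separated molecules at ωB97M-V/def2-TZVP//B3LYP-D3(BJ)/def2-SVP in the gas phase for the 4-methoxyphenyl member, 3.6 kcal/mol, is higher than that for the tert-butyl member, 2.2 kcal/mol. As for the size of the gap, the blind forecast of 1.5 kcal/mol for the gap by which the tert-butyl member would lie below the other, both barriers taken in electronic energy above the separated molecules at ωB97M-V/def2-TZVP//B3LYP-D3(BJ)/def2-SVP in the gas phase, came out 0.1 kcal/mol too large, which counts as a hit. With the 4-methoxyphenyl group in place of the tert-butyl group on C9, the barrier in electronic energy above the separated molecules at ωB97M-V/def2-TZVP//B3LYP-D3(BJ)/def2-SVP in the gas phase of the 4-methoxyphenyl member lies 1.4 kcal/mol above that of the tert-butyl member.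

Now you should look inside the transition states. Charges are IAO charges and bond orders are Wiberg bond orders in the IAO basis, at B3LYP-D3(BJ)/def2-SVP. The changed group stands on C9, and the bond to ask about is C9-C1, with C6-C4 as its partner. How long are these two bonds? C9-C1 at the transition state of the tert-butyl member, 2.57 Å, is longer than C6-C4, 2.44 Å. C6-C4 at the transition state of the 4-methoxyphenyl member, 2.41 Å, is shorter than C9-C1, 2.57 Å. Now lay the two structures beside each other, charges included: the two members are about the same in the C9-C1 distance, the C6-C4 distance, the charge on C9, the charge on C6, the charge on C1 and the charge on C4, all at the transition state. And where on the path do these structures stand? The transition state is early in both members.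

Where does the step end? The reaction energy in electronic energy between the separate, relaxed molecules of the two sides at ωB97M-V/def2-TZVP//B3LYP-D3(BJ)/def2-SVP in the gas phase for the 4-methoxyphenyl member, -97.5 kcal/mol, is higher than that for the tert-butyl member, -99.7 kcal/mol.

Finally, what do you see at the level of the geometries themselves? The barrier in electronic energy above the separated molecules at B3LYP-D3(BJ)/def2-SVP in the gas phase for the 4-methoxyphenyl member, 0.7 kcal/mol, is higher than that for the tert-butyl member, -0.8 kcal/mol.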